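Here is the step, and you begin with the groups on its reacting atoms: `CC[C:3](=[O:6])[CH-:9][N+:8]#[C:2]c1c(F)c(F)c(F)c(F)c1F>>CC[c:3]1[o:6][c:2](-c2c(F)c(F)c(F)c(F)c2F)[n:8][cH:9]1`. The step drawn here, read from left to right, is a ring closure of a C-acyl nitrile ylide to an oxazole. What sits at C3? An ethyl group and the carbonyl oxygen O6, joined to C3 by a double bond. C3 is also bonded to C9, a carbon that carries one hydrogen and the formal negative charge. Next along the chain stands N8, with the formal positive charge, and N8 is tied to C2 by a triple bond. And C2? It bears the pentafluorophenyl ring, with its five fluorine atoms. Now count the chain O6, C3, C9, N8, C2: you have five atoms, with O6 at one end and C2 at the other. Which bond forms? C2-O6, joining those two ends. What happens to the bonds along the chain? C3-O6 drops to a single bond. C9-C3 rises to a double bond. The triple bond C2-N8 becomes a double bond. What do you have at the end? The product `CC[c:3]1[cH:9][n:8][c:2](-c2c(F)c(F)c(F)c(F)c2F)[o:6]1` is neutral and holds a new five-membered ring; C2 now bears O6, N8 and the pentafluorophenyl ring, and O6 bridges C2 and C3. Gas phase, electronic energies, barriers from the reactant at its lowest located minimum; the geometries come from B3LYP-D3(BJ)/def2-SVP. This step's barrier is 4.1 kcal/mol at M06-2X/def2-TZVP and 1.1 kcal/mol at ωB97M-V/def2-TZVP: it moves by -3.0 kcal/mol. Of its class 53 steps are computed alike: for them that move has a median of -1.9 kcal/mol, and eight of ten lie between -3.2 kcal/mol and -1.3 kcal/mol: this step lies inside that span. The class's median added to the barrier at M06-2X/def2-TZVP estimates the barrier at ωB97M-V/def2-TZVP for a next step computed alike, 1.3 kcal/mol being the allowance: in eight of ten cases or more a counted step stayed within the allowance. With nothing added this step's barriers at M06-2X/def2-TZVP and at ωB97M-V/def2-TZVP lie 3.0 kcal/mol apart; after the median is added the sum, 2.2 kcal/mol, stands 1.1 kcal/mol away, within the allowance. This step is one of the 53 steps counted.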